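`O=[C:5]1[CH2:3][CH2:7][N:1]1C1CCC1`

The bonds at issue are C3-C5, C7-N1, C3-C7 and N1-C5, all four in the one reaction `O=[C:5]1[CH2:3][CH2:7][N:1]1C1CCC1>>O=[C:5]=[N:1]C1CCC1.[CH2:3]=[CH2:7]`. The step drawn here, read from left to right, is a [2+2] cycloreversion of a beta-lactam to an alkene and an isocyanate.

The reactant `O=[C:5]1[CH2:3][CH2:7][N:1]1C1CCC1` is a single molecule with two rings. Its lactam ring has four atoms, N1, C5, C3 and C7 in that sequence, with C7 bonded back to N1. C5 is the carbonyl carbon of the lactam: it bears a doubly bonded oxygen and is joined to N1 on one side and to C3 on the other. C3 and C7 are methylene carbons, each with two hydrogens, and they carry no further group. N1 is the ring nitrogen and has three bonds to carbon: to C5, to C7 and to one carbon of a cyclobutyl ring, a saturated ring of four carbons. That cyclobutyl group is the sole substituent on the lactam, and none of its carbons is labelled as reacting.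

Two bonds of the lactam ring break: C3-C5, which joins the carbonyl carbon to a methylene carbon, and C7-N1, which joins the other methylene carbon to nitrogen. These two bonds share no atom. The other two ring bonds stay, and each changes in order: C3-C7 rises to a double bond, and N1-C5 rises to a double bond. One molecule on the left gives two on the right. The isocyanate `O=[C:5]=[N:1]C1CCC1` holds the new N1-C5 double bond, so C5 now bears two double bonds, one to N1 and one to oxygen, while N1 keeps the cyclobutyl ring. The alkene `[CH2:3]=[CH2:7]` is ethene, with the new C3-C7 double bond and two hydrogens on each carbon.

Both barriers count from the reactant at its lowest located minimum, at B3LYP-D3(BJ)/def2-SVP in the gas phase, with geometries and harmonic frequencies of that level; in this class one molecule passes through the saddle point. Vibrations keep half a quantum each even at absolute zero: the zero-point energy; its change on the way to the saddle point goes into the barrier. 58.5 kcal/mol in electronic energy, 55.2 kcal/mol with zero-point energy: a correction of -3.3 kcal/mol. Over 43 counted reactions of the class: a median of -3.3 kcal/mol, -3.5 kcal/mol to -2.5 kcal/mol for four in five. A margin of 0.8 kcal/mol around the electronic barrier less 3.3 kcal/mol took in at least four in five of these reactions: keep it for a further reaction. 58.5 kcal/mol less 3.3 kcal/mol leaves 55.2 kcal/mol; computed: 55.2 kcal/mol; the gap, 0.0 kcal/mol, lies inside the margin.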